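`F[C:3]([CH:4]=[CH2:6])=[CH2:9].C[C:1]([N+](=O)[O-])=[CH2:8]`

Two bonds have to be made and none has to be broken: C6-C1 forms and C9-C8 forms. In the same step, C4-C3 rises to a double bond, C6-C4 drops to a single bond, C3-C9 drops to a single bond, and C1-C8 drops to a single bond.

The four-carbon partner is the diene `C=CC(=C)F`, with its reacting atoms labelled `F[C:3]([CH:4]=[CH2:6])=[CH2:9]`. Its chain runs C9, C3, C4, C6, with a double bond at each end of the chain and a single bond in the middle. Both termini, C9 and C6, are methylene ends. C3 is an inner carbon that carries the fluorine and no hydrogen, and its neighbour C4 carries one hydrogen.

The other partner is the nitroalkene `C=C(C)[N+](=O)[O-]`, labelled `C[C:1]([N+](=O)[O-])=[CH2:8]`. Its double bond joins C8, a methylene end, to C1. C1 holds a methyl group and the nitro group, whose nitrogen bears a formal positive charge and one of whose oxygens bears a formal negative charge. No hydrogen stands on C1.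

The product is `C[C@]1([N+](=O)[O-])CC=C(F)CC1`, labelled `C[C@:1]1([N+](=O)[O-])[CH2:6][CH:4]=[C:3](F)[CH2:9][CH2:8]1`, a six-membered carbon ring that runs C1, C6, C4, C3, C9, C8 and back to C1. The fluorine stays on C3, now an alkene carbon with C4 as its partner in the ring's one double bond. The methyl and nitro groups both stay on C1, now a saturated ring carbon with four different substituents, so it is a stereocentre, and the product is drawn as one enantiomer. Two ring atoms lie between C1 and C3 on each side: C6 and C4 on one, C8 and C9 on the other. C6, C8 and C9 are ring methylene carbons.

This reaction's class has a card, which rests on 38 reactions of our own computing; each is, as drawn, a Diels-Alder reaction, and has a path that joins its two ends; all of them are computed here along the path that puts the dienophile's carbonyl, cyano or nitro group exo (away from the diene's inner carbons) and places the carbon that bears it 1,4 to the diene's substituted carbon on the new ring, and pair a 2-substituted open-chain diene with a 1,1-disubstituted alkene. The level is ωB97M-V/def2-TZVP//B3LYP-D3(BJ)/def2-SVP in the gas phase, the energies are electronic, and a barrier counts from the separated molecules. The card's median barrier is 16.8 kcal/mol, and eight of ten of its barriers lie between 14.9 kcal/mol and 18.5 kcal/mol. The card's test on itself: each member is left out in turn and given the median of the others; the mean absolute error is 1.4 kcal/mol, and 82% of the estimates lie within two kcal/mol. The card's estimate for this reaction, made without it, comes to 16.6 kcal/mol. The calculation gives a barrier of 18.4 kcal/mol. Among the card's barriers this one lies at the upper edge of the span that holds eight of ten. At 1.8 kcal/mol too low, the estimate's miss is about as large as the card's mean error of 1.4 kcal/mol. At the saddle point, for C6-C1 the card's middle eight tenths run from 2.51 Å to 2.79 Å, the card's estimate is 2.62 Å, the calculated length 2.53 Å; for C9-C8 the card's middle eight tenths run from 1.99 Å to 2.09 Å, the card's estimate is 2.03 Å, the calculated length 2.07 Å. The saddle point is early, judged by how far the bond changes have come.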